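`C[SiH:2](C)[O:8]/[CH:7]=[CH:9]\[CH:6]=[N:4]\c1cccnc1`

A: Si2 carries two methyl groups and one hydrogen, and it is bonded to O8. O8 sits on C7, C7 is double-bonded to C9, C9 is joined to C6, and C6 is double-bonded to N4. N4 carries a pyridine ring, with one ring carbon between the point of attachment and the ring nitrogen. Here is the whole step: `C[SiH:2](C)[O:8]/[CH:7]=[CH:9]\[CH:6]=[N:4]\c1cccnc1>>C[SiH:2](C)[N:4](c1cccnc1)/[CH:6]=[CH:9]\[CH:7]=[O:8]`.

B: Read the two sides for me. Where is the silicon on each?

A: On the left, Si2 is bonded to O8, and N4 has two neighbours, C6 and the ring carbon. On the right, Si2 is bonded to N4, and O8 is a carbonyl oxygen on C7.

B: So the silicon group crosses from one end of the chain to the other. Does anything on silicon change apart from that?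

A: Its two methyl groups and its hydrogen stay as drawn, and so does the pyridine ring.

B: And the chain between oxygen and nitrogen?

A: Its double bonds change places. The reactant has them between C7 and C9 and between C6 and N4. The product has them between C6 and C9 and between C7 and O8.

B: How do the bond changes count up as drawn?

A: One bond forms and one breaks, both at Si2. The other four changes are changes of order along the chain.

B: What does the drawing say about the double bond in the middle of the chain?

A: In the reactant it is cis, with O8 and C6 on the same side. In the product the double bond between C6 and C9 is cis as well, with N4 and C7 on the same side.

B: How high is the barrier for this crossing?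

A: Each number in a solvent rests on single points at the gas-phase geometries, in electronic energy at B3LYP-D3(BJ)/def2-SVP, and is set against the gas phase; the barrier is counted from the minimum at the reactant end of the path; up to 0.5 kcal/mol counts as about the same. In the calculation, the passage of Si2 from O8 to N4 has a barrier of 7.9 kcal/mol in the gas phase. In the conductor-like model acetonitrile lowers the barrier by 1.0 kcal/mol and toluene lowers it by 0.5 kcal/mol: the second counts as about the same as in the gas phase. In SMD acetonitrile lowers the barrier by 1.0 kcal/mol and toluene lowers it by 0.2 kcal/mol: the second counts as about the same as in the gas phase. Which of the two continuum models is used, the conductor-like one or SMD, moves the barrier by no more than 0.5 kcal/mol for either solvent. The charges are IAO charges.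

B: The labelled atoms are then the silicon Si2, the oxygen O8, the nitrogen N4 and the chain carbons C6, C7 and C9: N4-Si2 forms, O8-Si2 breaks, C6-C9 and C7-O8 each rise to a double bond, and N4-C6 and C9-C7 each drop to a single bond.

A: Signs aside, the labelled atoms bear about as much charge at the transition state as at the reactant end of the path. Of every 100 steps computed alike whose labelled atoms bear about as much charge, signs aside, at the transition state, acetonitrile in the conductor-like model lowers the barrier in 51, leaves it about the same in 33 and raises it in 16: this step is one of the 51 with the lower barrier; in SMD acetonitrile lowers this step's barrier.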